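In this case one molecule comes apart into two, and the reaction as drawn is `C[CH:5]([OH:2])[CH:9](N)[CH:7]=O>>C/[CH:5]=[CH:9]/N.O=[CH:7][OH:2]`. At the reactant end of the path stands `C[CH:5]([OH:2])[CH:9](N)[CH:7]=O`. Read along its chain: a methyl group is bonded to C5, which also carries the hydroxyl oxygen O2. C5 is bonded to C9, which carries the amino group, and C9 is bonded to C7, the carbon of the formyl group. O2 and C7 share no bond in this structure; C5 and C9 stand between them.

On the right of the arrow stand two molecules. Here `C/[CH:5]=[CH:9]/N` holds the methyl group and the amino group on a double bond between C5 and C9, and `O=[CH:7][OH:2]` holds C7 with its carbonyl oxygen and with O2 in its hydroxyl group. Comparing the two sides gives the list of changes. C7-O2 forms. C9-C7 breaks, and C5-O2 breaks. C5-C9 rises to a double bond. In the transition state of the calculation, the reacting atoms O2, C5, C9 and C7 form a ring of four atoms.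

Three things stay open at this stage. How high is the saddle point between the two ends of the path? Where along the path does it lie? And do the three bonds that form or break change together or one after the other?

To follow the bonds, note that bond orders are Wiberg bond orders in the IAO basis. For the energies, the level is B3LYP-D3(BJ)/def2-SVP in the gas phase and the energies are given in electronic energy, unless something else is named; a barrier is counted from the minimum at the reactant end of the path.

The place to look is the ring of four atoms at the top of the climb, and within it the contact between O2 and C7, the link between C9 and C7, and the link between C5 and O2. At 42% of the stretch of the path in which the bonds change the electronic energy at B3LYP-D3(BJ)/def2-SVP in the gas phase is 57.5 kcal/mol above the minimum at the reactant end of the path, with C7-O2 at 1.63 Å (bond order 0.63), C9-C7 at 1.75 Å (0.62), C5-O2 at 1.99 Å (0.35). The height of this saddle point comes out as a barrier of 57.5 kcal/mol in electronic energy above the minimum at the reactant end of the path at B3LYP-D3(BJ)/def2-SVP in the gas phase. Beside it stands a barrier of 60.7 kcal/mol in electronic energy above the minimum at the reactant end of the path at ωB97M-V/def2-TZVP//B3LYP-D3(BJ)/def2-SVP in the gas phase.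

Now the place of this structure along the path. The transition state lies at 42% of the stretch of the path in which the bonds change, and judged by how far the bond changes have come, the transition state is central. The path has a single stage.

Do the three bonds change together or one after the other? C7-O2 is half changed at 40% of the stretch of the path in which the bonds change; C9-C7 is half changed at 50% of that stretch; C5-O2 is half changed at 37% of that stretch. And what of the saddle point itself? C7-O2 is further along than C9-C7 at the transition state, and at the transition state, C5-O2 is further along than C9-C7.

Next, look at the same three contacts further along the path: how much bonding remains between C5 and O2 and between C9 and C7, and how much has built up between O2 and C7? At 75% of the stretch of the path in which the bonds change the electronic energy at B3LYP-D3(BJ)/def2-SVP in the gas phase is 27.7 kcal/mol above the minimum at the reactant end of the path, with C7-O2 at 1.41 Å (bond order 0.94), C9-C7 at 2.21 Å (0.13), C5-O2 at 2.34 Å (0.02). The point at 75% of that stretch is not the path's end: its energy stands 39.0 kcal/mol above the minimum at the product end of the path. The calculation gives a -11.3 kcal/mol reaction energy in electronic energy between the minima at the two ends of the path at B3LYP-D3(BJ)/def2-SVP in the gas phase.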